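Student: When `C[C:4](C)=[N+:2]=[N-:6]` adds to `[CH2:8]=[C:9](C)SC`, what does the reaction look like if I walk through it from one end to the other?

Tutor: Begin with the ring in which everything happens. The reacting atoms are C4, N2 and N6 of the diazo compound and C8 and C9 of the alkene, and at the transition state they form a ring of five atoms. With labels, the whole reaction is `C[C:4](C)=[N+:2]=[N-:6].CS[C:9](C)=[CH2:8]>>CS[C@@:9]1(C)[N:6]=[N:2][C:4](C)(C)[CH2:8]1`. C4 carries two methyl groups and is joined to N2, which is joined to the terminal N6. In the other partner, C8 is the methylene end of the double bond, and C9 carries a methyl group and the methylthio group. In the product `CS[C@:9]1(C)[CH2:8][C:4](C)(C)[N:2]=[N:6]1`, C4 is attached to C8 and N6 is attached to C9. Two bonds form: C4-C8 is a new bond, and N6-C9 is a new bond. Inside the partners, C4-N2 drops to a single bond and C8-C9 drops to a single bond.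

That leaves things the drawing cannot tell us. Where on the path does the transition state lie? How high is it? How long are the two new bonds there, and how long are they near the product end?

Two conventions come in at this point. For the bonds, bond orders are Wiberg bond orders in the IAO basis and charges are IAO charges. For the energies, barriers are counted from the complex of the two partners; unless something else is named they are given in electronic energy, in the gas phase, at B3LYP-D3(BJ)/def2-SVP.

Now walk from the reactant end. The place to stop is the top of the energy profile, and there the things to look at are the two gaps, the one from C4 to C8 and the one from N6 to C9. In the calculation, the transition state lies at 34% of the stretch of the path in which the bonds change, and judged by how far the bond changes have come, the transition state is early. At that point, 34% into the stretch of the path in which the bonds change, the electronic energy at B3LYP-D3(BJ)/def2-SVP in the gas phase stands at 15.4 kcal/mol above the complex of the two partners; C4-C8 is 2.22 Å long (bond order 0.34), N6-C9 is 2.37 Å long (0.25). The height of this point is the barrier of the step, and the path itself has a barrier in electronic energy above the complex of the two partners at B3LYP-D3(BJ)/def2-SVP in the gas phase that comes to 15.4 kcal/mol. A single-point energy on the same geometries yields a barrier in electronic energy above the complex of the two partners at ωB97M-V/def2-TZVP//B3LYP-D3(BJ)/def2-SVP in the gas phase that comes to 16.7 kcal/mol.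

Is there a resting place beyond the top, an intermediate with only one of the gaps closed? On this the computed profile is plain: the path runs in one stage.

You may also ask where along the way each new bond is midway through its change. For the carbon-carbon bond, C4-C8 reaches half of its change at 43% of the stretch of the path in which the bonds change. For the nitrogen-carbon bond, N6-C9 reaches half of its change at 53% of that stretch.

Then go on to the product end. Look again at the same two distances and their bond orders, and at where the energy stands relative to the complex we started from. Close to the finished ring, 97% into the stretch of the path in which the bonds change, the electronic energy at B3LYP-D3(BJ)/def2-SVP in the gas phase stands at 23.4 kcal/mol below the complex of the two partners; C4-C8 is 1.58 Å long (bond order 0.95), N6-C9 is 1.68 Å long (0.85).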